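Which bonds have to be made and broken, and between which labelled atoms, in `O=[c:1]1[o:8][c:9](-c2ccc(-c3cccc(Cl)c3)s2)[n:6][s:3]1>>O=[C:1]=[O:8].Clc1cccc(-c2ccc([C:9]#[N+:6][S-:3])s2)c1`?

The step drawn here, read from left to right, is a loss of carbon dioxide from a 1,3,4-oxathiazol-2-one to a nitrile sulfide.

Two bonds break, C9-O8 and S3-C1, and no bond forms between atoms that were apart. The other changes are changes of bond order, at C1-O8 and C9-N6.

What does the reactant hold at these atoms? Its five-membered ring runs C1, O8, C9, N6, S3, and S3 closes back onto C1. C1 is a carbonyl carbon: it bears an exocyclic oxygen and stands between O8 and S3. C9 stands between O8 and N6 and carries the one substituent of the ring, a thiophene joined through a carbon next to the thiophene sulfur. The carbon on the other side of that sulfur carries a phenyl ring with chlorine meta to the link. N6 and S3 bear no substituent.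

Where do the atoms of the ring end up? C1, O8 and the exocyclic oxygen make up one product. C9, N6 and S3 stay in one chain in the other, joined through the nitrogen-sulfur bond that the reactant already has.

What is new in the products? C1-O8 rises to a double bond, and C1 now bears two double bonds to oxygen. C9-N6, drawn double in the ring, is a triple bond in the second product. N6 bears a formal positive charge, and S3, bonded to N6 alone, a formal negative charge.

Geometries from B3LYP-D3(BJ)/def2-SVP; on them electronic energies in the gas phase, barriers from the reactant at its lowest located minimum.

At B3LYP/def2-SVP this step's barrier is 34.2 kcal/mol, at B3LYP-D3(BJ)/def2-SVP 34.0 kcal/mol: a move by -0.2 kcal/mol.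

For that change the class's median is -0.2 kcal/mol over 170 steps computed alike; eight of ten lie between -0.4 kcal/mol and -0.1 kcal/mol; this step lies inside that span.

Between B3LYP/def2-SVP and B3LYP-D3(BJ)/def2-SVP the class's median move is small, -0.2 kcal/mol: on a next step of this class computed alike it is the allowance that counts: 0.2 kcal/mol around the barrier at B3LYP/def2-SVP with the median added, as in eight of ten or more of these steps.

For this step too the sum came within the allowance: 34.0 kcal/mol, 0.0 kcal/mol from its barrier at B3LYP-D3(BJ)/def2-SVP; with nothing added the two barriers lie 0.2 kcal/mol apart; this step is itself among the 170 steps counted. On the same geometries the more reliable ωB97M-V/def2-TZVP gives this step a barrier of 42.3 kcal/mol.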